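One bond has to be made and one broken in `C[BH-:9](C)[N+:2](c1ccc(Cl)cc1)=[CH2:7]>>C[B:9](C)[N:2](c1ccc(Cl)cc1)[CH3:7]`: H9-C7 forms and B9-H9 breaks. As drawn, from left to right, this step is a hydride shift from boron to carbon in the Lewis adduct of a borane and an imine. The step starts from the Lewis adduct of the borane and the imine, and the B-N bond stays; this calculation treats that adduct alone, in the gas phase.

What do the two drawn ends hold? On the left, B9 carries two methyl groups and H9, with a formal negative charge, and N2 carries a formal positive charge, a chlorophenyl ring and a double bond to C7, which is a methylene end. On the right, both formal charges are gone. The former H9 now sits on C7, which has become a methyl group on N2, and C7-N2 drops to a single bond. B9 keeps its two methyl groups and its link to N2.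

How high is the saddle point between these two ends? It was optimised at B3LYP-D3(BJ)/def2-SVP, as were the minima on both sides, and every further level here is a single point on those geometries. For the energies, the level is B3LYP-D3(BJ)/def2-SVP in the gas phase and the energies are given in electronic energy, unless something else is named; a barrier is counted from the reactant at its lowest located minimum. The calculation finds a barrier in electronic energy above the reactant at its lowest located minimum at B3LYP-D3(BJ)/def2-SVP in the gas phase that comes to 24.9 kcal/mol.

What do the single points give for this saddle point? The first of them yields a barrier in electronic energy above the reactant at its lowest located minimum at B3LYP/6-31G(d)//B3LYP-D3(BJ)/def2-SVP in the gas phase that comes to 25.2 kcal/mol. The second brings a barrier in electronic energy above the reactant at its lowest located minimum at B3LYP-D3(BJ)/6-31G(d)//B3LYP-D3(BJ)/def2-SVP in the gas phase that comes to 25.1 kcal/mol. Next comes a barrier in electronic energy above the reactant at its lowest located minimum at M06-2X/6-31G(d)//B3LYP-D3(BJ)/def2-SVP in the gas phase that comes to 25.8 kcal/mol. The series closes with a barrier in electronic energy above the reactant at its lowest located minimum at ωB97M-V/def2-TZVP//B3LYP-D3(BJ)/def2-SVP in the gas phase that comes to 25.2 kcal/mol.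

What separates the two ends of the step? On the geometry's own level stands a reaction energy in electronic energy between the separate, relaxed molecules of the two sides at B3LYP-D3(BJ)/def2-SVP in the gas phase that comes to -37.6 kcal/mol. The first single point yields a reaction energy in electronic energy between the separate, relaxed molecules of the two sides at B3LYP/6-31G(d)//B3LYP-D3(BJ)/def2-SVP in the gas phase that comes to -37.7 kcal/mol. The second brings a reaction energy in electronic energy between the separate, relaxed molecules of the two sides at B3LYP-D3(BJ)/6-31G(d)//B3LYP-D3(BJ)/def2-SVP in the gas phase that comes to -36.9 kcal/mol. Next comes a reaction energy in electronic energy between the separate, relaxed molecules of the two sides at M06-2X/6-31G(d)//B3LYP-D3(BJ)/def2-SVP in the gas phase that comes to -38.4 kcal/mol. The series closes with a reaction energy in electronic energy between the separate, relaxed molecules of the two sides at ωB97M-V/def2-TZVP//B3LYP-D3(BJ)/def2-SVP in the gas phase that comes to -38.3 kcal/mol.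

One question remains: how far does each single point stand from the barrier at the geometry's own level? Taking them in the same order, set against B3LYP-D3(BJ)/def2-SVP, B3LYP/6-31G(d)//B3LYP-D3(BJ)/def2-SVP moves the barrier, counted from the reactant at its lowest located minimum, by 0.3 kcal/mol, which counts as about the same, both in electronic energy in the gas phase. For the second, set against B3LYP-D3(BJ)/def2-SVP, B3LYP-D3(BJ)/6-31G(d)//B3LYP-D3(BJ)/def2-SVP moves the barrier, counted from the reactant at its lowest located minimum, by 0.2 kcal/mol, which counts as about the same, both in electronic energy in the gas phase. For the third, set against B3LYP-D3(BJ)/def2-SVP, M06-2X/6-31G(d)//B3LYP-D3(BJ)/def2-SVP moves the barrier, counted from the reactant at its lowest located minimum, by 0.9 kcal/mol, which counts as about the same, both in electronic energy in the gas phase. For the fourth, set against B3LYP-D3(BJ)/def2-SVP, ωB97M-V/def2-TZVP//B3LYP-D3(BJ)/def2-SVP moves the barrier, counted from the reactant at its lowest located minimum, by 0.3 kcal/mol, which counts as about the same, both in electronic energy in the gas phase.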